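The question is which bonds have to be made and broken in `C/[N:2]=[C:4](\C)[O:9][C:8](=O)O>>C[N:2]([C:8](=O)O)[C:4](C)=[O:9]`, and what the barrier of this step says for a further step of its class. The bond to be made is C8-N2, and the bond to be broken is C8-O9. Sorted by what happens to the bonds, this step stands with steps that start from one molecule, from two public data sets, recomputed at one level, in which likewise a carbon-nitrogen bond forms, a carbon-oxygen bond breaks, a carbon-oxygen single bond becomes a double bond and a carbon-nitrogen double bond becomes a single bond. The sorting looks at the changing bonds and at which of them share an atom, at nothing beyond in the molecule; the members hold up to 9 non-hydrogen atoms. The reactant is one neutral, open-chain molecule of eight non-hydrogen atoms. N2 carries a methyl group and is joined to C4 by a double bond. C4 carries a second methyl group and a single bond to O9, and the two methyl groups are drawn on the same side of the C4-N2 double bond. O9 links C4 to C8, and C8 bears three oxygens in all: O9, a carbonyl oxygen and a hydroxyl oxygen. N2 and O9 are both neighbours of C4, so the bond that forms and the bond that breaks share C8, while the two bonds that change order share C4. At the saddle point, C8, N2, C4 and O9 form a ring of four atoms. C4-O9 rises to a double bond, and C4-N2 drops to a single bond. In the product, N2 bears three carbons: its methyl carbon, C4 and C8. O9 is now the carbonyl oxygen of C4. Both barriers count from the minimum at the reactant end of the path, at B3LYP-D3(BJ)/def2-SVP, with geometries and harmonic frequencies of that level, as an ideal gas at 298.15 K and 1 atm; in this class one molecule passes through the saddle point. To the electronic barrier are added the changes in zero-point energy and thermal enthalpy and the entropy term, which is minus the temperature times the change in entropy. In electronic energy the barrier is 21.9 kcal/mol, in free energy 20.9 kcal/mol: this step's correction comes to -1.0 kcal/mol. Among 46 steps of this class the correction runs from -3.6 kcal/mol to -0.4 kcal/mol in four cases of five, with -1.9 kcal/mol as its median; the step told here lies inside that range. To estimate a further step of this class, take 1.9 kcal/mol off its electronic barrier and expect to be within 1.7 kcal/mol, as for at least four in five counted steps. 21.9 kcal/mol less 1.9 kcal/mol leaves 20.0 kcal/mol; computed: 20.9 kcal/mol; the gap, 0.9 kcal/mol, lies inside the margin.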